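Look at the labels in `Brc1ccc(C[C:3]#[CH:7])cc1.Cl[B:4](Cl)[Cl:2]>>Cl[B:4](Cl)/[C:3](Cc1ccc(Br)cc1)=[CH:7]\[Cl:2]`: you have to make C3-B4 and C7-Cl2, and you have to break B4-Cl2. The step drawn here, read from left to right, is a haloboration of an alkyne, boron and the halogen adding to one side over four centres. What stands on the left? One molecule is a terminal alkyne: C7 carries one hydrogen, and C3 carries a methylene group that joins it to a benzene ring with a bromine para to that group. The other molecule is boron trichloride, with B4 bonded to Cl2 and to two other chlorines. And on the right? You find one molecule, a vinyl dichloroborane. Cl2 passes from B4 to C7, and C7 now holds that chlorine and its hydrogen. C3 is bonded to B4, to the methylene group and to C7. B4 ends up bonded to two chlorines and to C3. What becomes of the link between the two alkyne carbons? C3-C7 is drawn triple on the left and double on the right. How do the groups lie across that double bond? B4 and Cl2 stand cis, and the methylene group on C3 stands trans to Cl2. Reaction energies are differences between the separate, relaxed molecules of the two sides; all energies are electronic energies in the gas phase; the two levels differ in how the energy is computed, not in the structures: the geometries are those of B3LYP-D3(BJ)/def2-SVP. At M06-2X/def2-TZVP this step's reaction energy is -16.4 kcal/mol; at ωB97M-V/def2-TZVP it is -17.7 kcal/mol: a shift of -1.3 kcal/mol. For this class (87 counted steps), the same change of level shifts the reaction energy by -1.3 kcal/mol in the median, by -1.8 kcal/mol to -0.6 kcal/mol in eight of ten; this step is among those counted and lies inside that span. Given a further step of the class, the estimate of the reaction energy at ωB97M-V/def2-TZVP is the value at M06-2X/def2-TZVP less 1.3 kcal/mol, usually to within 0.7 kcal/mol, that span's farthest reach from its median; it is the shift's spread that the margin measures: how near either level comes to the true value is another matter; the margin, 0.7 kcal/mol, is more than half of the median's 1.3 kcal/mol: the rule tells which way the reaction energy shifts rather than by how much. Worked on this step, -16.4 kcal/mol less 1.3 kcal/mol makes -17.7 kcal/mol: the value at ωB97M-V/def2-TZVP, to the tenth; without the median shift the two values lie 1.3 kcal/mol apart.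

How often such an estimate holds was counted on some computed cases of the class; for further cases it may hold less often.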